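One partner, `[CH2:1]=[O+:9][O-:3]`, is a chain of three heavy atoms. The carbon C1 carries two hydrogens and is double-bonded to the central oxygen O9, which bears a formal positive charge, and O9 is singly bonded to the terminal oxygen O3, which bears a formal negative charge. The other partner, `Fc1cccc(C[OH:2])c1`, offers a hydroxyl group: O2 holds the hydrogen H2 and is bonded to a methylene carbon, and that methylene carbon stands on a six-membered aromatic ring. A fluorine sits on the same ring, meta to the methylene group. The ring and its fluorine carry none of the bonds that change as drawn.

The product as drawn is `Fc1cccc(C[O:2][CH2:1][O:9][OH:3])c1`. In it C1 bears both O2 and O9, and O3 bears the former H2, so the hydrogen has passed from one oxygen to another and the formal charges on O9 and O3 are gone. Two bonds form, C1-O2 and O3-H2, and O2-H2 breaks. C1-O9 drops to a single bond.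

The step drawn here, read from left to right, is a gas-phase addition of the O-H bond of a single water or alcohol molecule across a carbonyl oxide.

The drawing leaves open how these changes run along the path, and describing that course takes two conventions. The bond orders are of Wiberg's kind, in the IAO basis and the charges are IAO charges. Barriers are counted from the complex of the two partners; unless something else is named they are given in electronic energy, in the gas phase, at B3LYP-D3(BJ)/def2-SVP.

In the calculation, with C1, O2, O3 and H2 in view, at 25% of the stretch of the path in which the bonds change the electronic energy at B3LYP-D3(BJ)/def2-SVP in the gas phase is 6.7 kcal/mol above the complex of the two partners, with C1-O2 at 2.11 Å (bond order 0.27), O3-H2 at 1.55 Å (0.22), O2-H2 at 1.04 Å (0.65).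

Where does the transition state lie? The transition state lies at 28% of the stretch of the path in which the bonds change. How high does it stand? The calculation gives a barrier of 6.7 kcal/mol in electronic energy above the complex of the two partners at B3LYP-D3(BJ)/def2-SVP in the gas phase, next to a barrier of 5.2 kcal/mol in electronic energy above the complex of the two partners at ωB97M-V/def2-TZVP//B3LYP-D3(BJ)/def2-SVP in the gas phase. How far have the bond changes come at that saddle point? Judged by how far the bond changes have come at the transition state, 21% on average (under 40% early, over 60% late), the transition state is early; the per cent of the stretch says where it lies on the way, which is another measure. And how do the two bonds to H2 stand relative to each other there? At the transition state, O3-H2 and O2-H2 are about equally far along.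

Do O3-H2 and O2-H2 change together along the path, or one after the other? Along the path O3-H2 and O2-H2 change together. The path has a single stage. Where along the stretch do these two bonds to H2 reach their halfway marks? O3-H2 is half changed at 42% of the stretch of the path in which the bonds change, and O2-H2 is half changed at 43% of that stretch.

Turning to H2 and its two oxygens, O2 and O3, at 50% of the stretch of the path in which the bonds change the electronic energy at B3LYP-D3(BJ)/def2-SVP in the gas phase is 3.9 kcal/mol below the complex of the two partners, with C1-O2 at 1.90 Å (bond order 0.63), O3-H2 at 1.03 Å (0.66), O2-H2 at 1.47 Å (0.22).

At 50% of that stretch the path is not yet at its end: the energy there lies 33.5 kcal/mol above the minimum at the product end of the path. The step as drawn has a -37.4 kcal/mol reaction energy in electronic energy between the minima at the two ends of the path at B3LYP-D3(BJ)/def2-SVP in the gas phase.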